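Question: in the rearrangement `CC(=O)N/[CH:5]=[CH:2]/[O:9][CH2:7]/[CH:3]=[CH:6]/C>>CC(=O)N[C@H:5]([C@H:6](C)[CH:3]=[CH2:7])[CH:2]=[O:9]`, how do the chair and boat paths compare in barrier, and how do their transition states compare?

The reactant `CC(=O)N/[CH:5]=[CH:2]/[O:9][CH2:7]/[CH:3]=[CH:6]/C` is an ether with a double bond on each side of O9. On one side O9 is bonded to C2, and C2 is double-bonded to C5, which carries the acetamido group through its nitrogen. On the other side O9 is bonded to the methylene carbon C7, which is joined to C3, and C3 is double-bonded to C6, which carries a methyl group. Both double bonds are drawn trans. So each end of the chain C5, C2, O9, C7, C3, C6 bears one substituent.

Reading across to the product, C5-C6 forms and O9-C7 breaks. C2-O9 rises to a double bond and C7-C3 rises to a double bond, while C5-C2 drops to a single bond and C3-C6 drops to a single bond. C2 thus ends as an aldehyde carbon on C5, and C3 and C7 end as a vinyl group on C6.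

Both paths change these same bonds, so the fork lies in the shape alone: at the transition state the reacting atoms form a ring of six atoms, a boat on one path and a chair on the other. The boat path leads to `[CH2:7]=[CH:3][C@@H:6](C)[C@H:5]([CH:2]=[O:9])NC(C)=O` and the chair path to `[CH2:7]=[CH:3][C@@H:6](C)[C@@H:5]([CH:2]=[O:9])NC(C)=O`, drawn alike at C6 and opposite at C5.

From the structures one would expect the acetamido group on C5 and the methyl group on C6 to sit in pseudo-equatorial positions in the chair, with staggered relationships along the ring. The boat should force eclipsing between the C2-O9 unit and the C3-C7 unit and bring its flagpole positions into contact. The forecaster judged that the electronic effect of the amide would be the same in both geometries. The forecaster reasoned that the carbonyl oxygen of the acetamido group could point toward the ring in the boat and add repulsion with the ether oxygen. The forecaster expected that the penalty for the boat would be on the larger side and that the chair path would lie clearly below the boat path.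

Energies are given in electronic energy at ωB97M-V/def2-TZVP//B3LYP-D3(BJ)/def2-SVP in the gas phase, unless something else is named, and a barrier is counted from the reactant at its lowest located minimum. The blind forecast that the chair path would have the lower barrier holds: the barrier in electronic energy above the reactant at its lowest located minimum at ωB97M-V/def2-TZVP//B3LYP-D3(BJ)/def2-SVP in the gas phase on the chair path, 30.5 kcal/mol, is lower than that on the boat path, 32.7 kcal/mol. On the size of the gap, the blind forecast of 5.0 kcal/mol for the gap by which the chair path would lie below the other, both barriers taken in electronic energy above the reactant at its lowest located minimum at ωB97M-V/def2-TZVP//B3LYP-D3(BJ)/def2-SVP in the gas phase, came out 2.8 kcal/mol too large. In the calculation, the barrier in electronic energy above the reactant at its lowest located minimum at ωB97M-V/def2-TZVP//B3LYP-D3(BJ)/def2-SVP in the gas phase of the chair path lies 2.2 kcal/mol below that of the boat path, and the chair path is favoured over the boat path, of the paths computed.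

What do the two transition states look like? The transition state is central in both paths. For the changing bonds and the atoms around them, by bond order is meant the Wiberg bond order in the IAO basis, by charge the IAO charge, at B3LYP-D3(BJ)/def2-SVP. At the boat transition state, O9-C7 is further along than C5-C6, and at the chair transition state, O9-C7 is further along than C5-C6. Set side by side, the two paths are about the same in the share of its change in bond order that C5-C6 has made, the share of its change in bond order that O9-C7 has made, the charge on C5, the charge on O9, the charge on C7 and the charge on C6, all at the transition state.

Past the saddle points, each path ends at its own product. For the overall step, the reaction energy in electronic energy between the separate, relaxed molecules of the two sides at ωB97M-V/def2-TZVP//B3LYP-D3(BJ)/def2-SVP in the gas phase on the boat path, -19.5 kcal/mol, and that on the chair path, -18.8 kcal/mol, are about the same.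

A final look goes to the barriers from the method that supplied the geometries. Computed that way, the barrier in electronic energy above the reactant at its lowest located minimum at B3LYP-D3(BJ)/def2-SVP in the gas phase on the boat path, 25.1 kcal/mol, is higher than that on the chair path, 23.8 kcal/mol.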